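Student: For this step, `N#Cc1cccc([C@H:5]2[CH2:7][CH:6]=[N:1]2)c1>>N#Cc1cccc(/[CH:5]=[N:1]/[CH:6]=[CH2:7])c1`, which number do people mean when they say "the barrier"?

Tutor: Begin with the bonds, and read them off the two structures. C5-C7 breaks. C6-C7 rises to a double bond, N1-C5 rises to a double bond, and C6-N1 drops to a single bond. The reactant carries a four-membered ring beside its benzene ring, and the product keeps the benzene ring alone. The cyano group takes no part in these bond changes. As drawn, from left to right, this step is a four-electron ring opening of a 1-azetine.

Your question is a good one, because several numbers can all be correct for one saddle point. Let us split it up. How high is the saddle point above the reactant? What happens to that height when the level of theory changes while the structures stay as they are? What does a continuum solvent do to it? And where does the step end in energy?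

To put a figure on the first question, we need a convention. What follows is electronic energy at ωB97M-V/def2-TZVP on geometries from B3LYP-D3(BJ)/def2-SVP in the gas phase wherever nothing else is named, with each barrier counted from the reactant at its lowest located minimum. On this footing the step has a 30.5 kcal/mol barrier in electronic energy above the reactant at its lowest located minimum at ωB97M-V/def2-TZVP//B3LYP-D3(BJ)/def2-SVP in the gas phase.

Now leave the structures alone and change only the way their energy is worked out. Keeping the structures of the saddle point and of the minima on both sides as B3LYP-D3(BJ)/def2-SVP gave them, the barrier in electronic energy above the reactant at its lowest located minimum in the gas phase is 26.6 kcal/mol at B3LYP-D3(BJ)/def2-SVP, 26.8 kcal/mol at B3LYP/6-31G(d), 25.1 kcal/mol at B3LYP-D3(BJ)/def2-TZVP, 31.1 kcal/mol at ωB97X-D/def2-TZVP and 30.5 kcal/mol at ωB97M-V/def2-TZVP. Those figures all belong to one saddle point, so each can be compared with the level that produced the geometry. Take the comparisons one at a time. Set against B3LYP-D3(BJ)/def2-SVP, B3LYP/6-31G(d)//B3LYP-D3(BJ)/def2-SVP moves the barrier, counted from the reactant at its lowest located minimum, by 0.3 kcal/mol, which counts as about the same, both in electronic energy in the gas phase. The next comparison is this one: set against B3LYP-D3(BJ)/def2-SVP, B3LYP-D3(BJ)/def2-TZVP//B3LYP-D3(BJ)/def2-SVP lowers the barrier, counted from the reactant at its lowest located minimum, by 1.4 kcal/mol, both in electronic energy in the gas phase. The third comparison brings in another functional: set against B3LYP-D3(BJ)/def2-SVP, ωB97X-D/def2-TZVP//B3LYP-D3(BJ)/def2-SVP raises the barrier, counted from the reactant at its lowest located minimum, by 4.5 kcal/mol, both in electronic energy in the gas phase.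

Last comes the surrounding continuum, which can be changed in two ways, by solvent and by model. Going from the gas phase to a conductor-like polarizable continuum model of toluene at B3LYP-D3(BJ)/def2-SVP, in electronic energy, moves the barrier, counted from the reactant at its lowest located minimum, by 0.2 kcal/mol, which counts as about the same. Turning to the other solvent, going from the gas phase to a conductor-like polarizable continuum model of acetonitrile at B3LYP-D3(BJ)/def2-SVP, in electronic energy, moves the barrier, counted from the reactant at its lowest located minimum, by 0.4 kcal/mol, which counts as about the same. With the other model for that solvent, going from the gas phase to the SMD (solvation model based on density) continuum model of acetonitrile at B3LYP-D3(BJ)/def2-SVP, in electronic energy, raises the barrier, counted from the reactant at its lowest located minimum, by 1.3 kcal/mol.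

Finally, where does the step lead? The step has a reaction energy of -12.7 kcal/mol in electronic energy between the minima at the two ends of the path at B3LYP-D3(BJ)/def2-SVP in the gas phase. It also has a reaction energy of -6.9 kcal/mol in electronic energy between the minima at the two ends of the path at ωB97M-V/def2-TZVP//B3LYP-D3(BJ)/def2-SVP in the gas phase.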